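One bond has to be made and one has to be broken, and the labels of the reaction name them: `C/[N:5]=[CH:7]/[C:8](C1CC1)=[CH:9]\[O:4][C:1](C)=O>>C[N:5](/[CH:7]=[C:8](/C1CC1)[CH:9]=[O:4])[C:1](C)=O`. N5-C1 forms and O4-C1 breaks. The step drawn here, read from left to right, is a 1,5-shift of an acyl group from oxygen to nitrogen.

On the left, C1 is the carbonyl carbon of an acetyl group and is bonded to O4. O4 is bonded to C9, C9 is double-bonded to C8, C8 is bonded to C7, and C7 is double-bonded to N5, which carries a methyl group. So a chain through C9, C8 and C7 links O4 to N5. C8 also bears a cyclopropyl group, drawn alike on both sides. N5 and C1 are unbonded on the left, and O4 and C1 are unbonded on the right. C1 keeps its methyl group and its carbonyl oxygen on both sides of the reaction; its third partner changes, from O4 to N5. One molecule goes to one molecule, and the two structures are isomers.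

The drawing rewrites the chain as well. C7-C8 rises to a double bond and C9-O4 rises to a double bond, and N5-C7 drops to a single bond and C8-C9 drops to a single bond. On the right, C9 is the carbonyl carbon of an aldehyde group.

Energies and bond orders need a convention before the path begins. Throughout, energies are given in electronic energy at B3LYP-D3(BJ)/def2-SVP in the gas phase, unless something else is named, and a barrier is counted from the minimum at the reactant end of the path. In the same way, bond orders are Wiberg bond orders in the IAO basis.

The atoms to watch on the path are N5, C1 and O4: 1% into the stretch of the path in which the bonds change, the electronic energy at B3LYP-D3(BJ)/def2-SVP in the gas phase stands at 2.7 kcal/mol above the minimum at the reactant end of the path; N5-C1 is 2.40 Å long (bond order 0.07), O4-C1 is 1.40 Å long (0.93).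

Where does the transition state lie? The transition state comes at 30% of the stretch of the path in which the bonds change. Judged by how far the bond changes have come at the transition state, 37% on average (under 40% early, over 60% late), the transition state is early; the per cent of the stretch says where it lies on the way, which is another measure. The path runs in one stage.

How high does the transition state stand? The calculation finds a barrier in electronic energy above the minimum at the reactant end of the path at B3LYP-D3(BJ)/def2-SVP in the gas phase that comes to 8.6 kcal/mol. Right beside it stands a barrier in electronic energy above the minimum at the reactant end of the path at ωB97M-V/def2-TZVP//B3LYP-D3(BJ)/def2-SVP in the gas phase that comes to 11.1 kcal/mol.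

Beyond the transition state, C1 is again the atom to look at, with its distances to N5 and O4. 51% into the stretch of the path in which the bonds change, the electronic energy at B3LYP-D3(BJ)/def2-SVP in the gas phase stands at 1.4 kcal/mol above the minimum at the reactant end of the path; N5-C1 is 1.51 Å long (bond order 0.84), O4-C1 is 2.01 Å long (0.22).

The point at 51% of that stretch is not the path's end: its energy stands 7.6 kcal/mol above the minimum at the product end of the path. The step as drawn has a reaction energy in electronic energy between the minima at the two ends of the path at B3LYP-D3(BJ)/def2-SVP in the gas phase that comes to -6.2 kcal/mol.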